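In `COC[C@H:9]1[CH2:1][C@H:2]2[CH:8]=[CH:3][C@@H:4]1[CH:11]=[CH:10]2>>COC[CH:9]=[CH2:1].[cH:2]1[cH:8][cH:3][cH:4][cH:11][cH:10]1`, the bonds that have to be broken are C2-C1 and C4-C9, and C9-C1 rises to a double bond. The step drawn here, read from left to right, is a retro-Diels-Alder loss of an alkene from a bicyclooctadiene to an arene. The reactant is a bicyclic ether with eight ring carbons, arranged as three two-carbon bridges between the bridgehead atoms C2 and C4. Each bridgehead bears one hydrogen. In one bridge, C8 and C3 are joined by a double bond, and C10 and C11 are joined in the same way in a second bridge. The third bridge is saturated: C1 is a methylene carbon bonded to C2, and C9 is bonded to C4 and bears one hydrogen and a methoxymethyl group, the sole substituent on the bicycle. C2, C4 and C9 are drawn as stereocentres. The alkene lost is allyl methyl ether, with C1 as its terminal methylene and C9 as the alkene carbon that bears the methoxymethyl group. The arene is benzene, a newly aromatic ring of C2, C8, C3, C4, C11 and C10, in which each carbon bears one hydrogen. Counted from the reactant at its lowest located minimum: electronic energies, gas phase, geometries from B3LYP-D3(BJ)/def2-SVP throughout. This step's barrier is 30.0 kcal/mol at B3LYP-D3(BJ)/def2-SVP and 27.3 kcal/mol at B3LYP-D3(BJ)/def2-TZVP: it moves by -2.7 kcal/mol. Over 124 steps of the class, computed alike, that change has a median of -2.5 kcal/mol; its middle eight tenths run from -2.8 kcal/mol to -2.2 kcal/mol: this step lies inside that span. To estimate the barrier at B3LYP-D3(BJ)/def2-TZVP of a next step computed alike, take its barrier at B3LYP-D3(BJ)/def2-SVP, add the median of the class and keep 0.3 kcal/mol as allowance; eight of ten or more of the counted steps lay inside. This step's own barriers, 30.0 kcal/mol at B3LYP-D3(BJ)/def2-SVP and 27.3 kcal/mol at B3LYP-D3(BJ)/def2-TZVP, differ by 2.7 kcal/mol; the sum with the median, 27.5 kcal/mol, is 0.2 kcal/mol off, within the allowance. This step is itself among the 124 steps counted. With the geometries unchanged, a better level, ωB97M-V/def2-TZVP, gives this step a barrier of 36.7 kcal/mol.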